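`C[C@H:3]1[CH:7]=[C:8](c2ccc(F)cc2)[CH2:6][S:2]1(=O)=O`

Apart from the configuration drawn at C3, which does not affect the energies, the single change between the two structures sits on C8: `C[C@H:3]1[CH:7]=[C:8](c2ccc(F)cc2)[CH2:6][S:2]1(=O)=O` carries a 4-fluorophenyl group there, `C[C@@H:3]1[CH:7]=[C:8](O[Si](C)(C)C)[CH2:6][S:2]1(=O)=O` a trimethylsiloxy group. Each molecule is a five-membered ring with a sulfone in it. Going round the ring, S2 is bonded to C3, which bears a methyl group, C3 to C7, C7 to C8 by a double bond, C8 to C6, and C6 back to S2. The 4-fluorophenyl member undergoes `C[C@H:3]1[CH:7]=[C:8](c2ccc(F)cc2)[CH2:6][S:2]1(=O)=O>>C/[CH:3]=[CH:7]/[C:8](c1ccc(F)cc1)=[CH2:6].O=[S:2]=O`. C3-S2 breaks and C6-S2 breaks, S2 leaves with its two oxygens as sulfur dioxide, and the open chain that remains is a diene. C3-C7 and C8-C6 rise to double bonds and C7-C8 drops to a single bond. The trimethylsiloxy member breaks the same two bonds. C8 holds no bond to sulfur: the group sits on an atom that loses no bond. C8 is bonded to C6, which loses its bond to S2, while C3, which loses the other bond, lies two bonds from C8.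

This placing opens three questions. How high is the barrier with each group? How far has each of the two carbon-sulfur bonds come at the transition state? What charge sits on C6 as sulfur departs?

Unless the sentence names something else, read every energy as electronic energy at ωB97M-V/def2-TZVP on geometries from B3LYP-D3(BJ)/def2-SVP in the gas phase and every barrier as measured from the reactant at its lowest located minimum. In the calculation, going from the trimethylsiloxy member to the 4-fluorophenyl member raises the barrier in electronic energy above the reactant at its lowest located minimum at ωB97M-V/def2-TZVP//B3LYP-D3(BJ)/def2-SVP in the gas phase by 3.0 kcal/mol, from 29.4 kcal/mol to 32.4 kcal/mol.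

The two transition states now come side by side. By bond order is meant the Wiberg bond order in the IAO basis, by charge the IAO charge, at B3LYP-D3(BJ)/def2-SVP. Take C6-S2 here: this bond joins sulfur to the carbon beside C8. At this bond, the share of its change in bond order that C6-S2 has made at the transition state of the trimethylsiloxy member, 34%, is smaller than that at the transition state of the 4-fluorophenyl member, 41%. Then comes C3-S2, on the other side of the ring. Within each member, C3-S2 is further along than C6-S2 at the transition state of the trimethylsiloxy member, and C3-S2 is further along than C6-S2 at the transition state of the 4-fluorophenyl member. Across the pair, the two members are about the same in the share of its change in bond order that C3-S2 has made, the charge on C3 and the charge on S2, all at the transition state. Where the saddle point stands on the path is a further matter: the transition state is central in both members. The step ends in the diene and sulfur dioxide, where the reaction energy in electronic energy between the separate, relaxed molecules of the two sides at ωB97M-V/def2-TZVP//B3LYP-D3(BJ)/def2-SVP in the gas phase for the trimethylsiloxy member, 16.6 kcal/mol, is lower than that for the 4-fluorophenyl member, 18.2 kcal/mol. A second pair of barriers comes with the geometries themselves: the barrier in electronic energy above the reactant at its lowest located minimum at B3LYP-D3(BJ)/def2-SVP in the gas phase for the 4-fluorophenyl member, 19.5 kcal/mol, is higher than that for the trimethylsiloxy member, 15.1 kcal/mol.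

One atom remains, the carbon beside the group. The charge on C6 at the transition state of the 4-fluorophenyl member, -0.37 e, is more positive than that at the transition state of the trimethylsiloxy member, -0.41 e. Does the charge on C6 go along with the barrier in this pair?

In this pair the lower barrier in electronic energy above the reactant at its lowest located minimum at ωB97M-V/def2-TZVP//B3LYP-D3(BJ)/def2-SVP in the gas phase goes with the more negative charge on C6 at the transition state.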